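Which bonds form and which break in the two reactions drawn here, and what does the calculation find for each between the reactant and its saddle point?

The first reaction is `C[C:5](=O)[NH:2]C[C:13](=O)[NH2:9]>>O=[C:13]1C[NH:2]1.C[C:5](=O)[NH2:9]`. N2-C13 forms and C5-N9 forms, while C13-N9 breaks and N2-C5 breaks. The reactant `C[C:5](=O)[NH:2]C[C:13](=O)[NH2:9]` is a chain with two amide groups. C5 is the carbonyl carbon of an acetyl group and is bonded to N2, which carries one hydrogen. A methylene group links N2 to C13, the carbonyl carbon of a primary amide whose amino nitrogen is N9. The acetyl methyl group and the methylene carbon carry the remaining hydrogens on carbon, and N9 carries a pair of its own. The two carbonyl carbons exchange their nitrogen atoms: N2 goes over to C13, and N9 goes over to C5. N2, C5, N9 and C13 are the reacting atoms, and at the saddle point they form a ring of four atoms. Each of the four is carbon or nitrogen, and every hydrogen stays on the atom that bears it at the start. At the end there are two molecules. One is `O=[C:13]1C[NH:2]1`, a lactam whose ring of three atoms is made of C13, the methylene carbon and N2; the reactant has an open chain in its place. The other is `C[C:5](=O)[NH2:9]`, acetamide, in which the acetyl carbon C5 holds the amino nitrogen N9.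

The second reaction is `[H]/N=[C:12](\[O:3][CH3:7])[N:6](N)[CH:1]=O>>[O:3]=[CH2:7].O=[CH2:1].N=[C:12]=[N:6]N`. C1-H7 forms, and C7-H7 breaks, C12-O3 breaks and N6-C1 breaks. C7-O3 rises to a double bond, and N6-C12 rises to a double bond. The reactant `[H]/N=[C:12](\[O:3][CH3:7])[N:6](N)[CH:1]=O` is built around C12, which carries an imino group, a methoxy group through O3 and the nitrogen N6. C7 is the methyl carbon of the methoxy group, and H7 is one of its three hydrogens. N6 bears an amino group and a formyl group, whose carbon is C1. H7 travels from C7 to C1, from carbon to carbon. C1, H7, C7, O3, C12 and N6 are the reacting atoms, and at the saddle point they form a ring of six atoms. The molecule comes apart into three. O3 and C7 leave as formaldehyde, `[O:3]=[CH2:7]`. C1 takes its own oxygen, its own hydrogen and H7 into another formaldehyde, `O=[CH2:1]`. What remains is `N=[C:12]=[N:6]N`, in which C12 is doubly bonded to the imino nitrogen on one side and to N6 on the other, and N6 keeps its amino group.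

Side by side, both reactants are open chains in which a nitrogen is bonded to a carbonyl carbon, and in both that bond is among those that break. In both, the changing bonds run round a closed loop of atoms. The drawings differ in several respects. The first reaction trades partners between two amide groups and leaves a three-membered ring behind; two bonds form and two break. The second reaction has one bond that forms and three that break, builds two new double bonds, and leaves open-chain fragments. An oxygen belongs to the loop of the second reaction, while the loop of the first holds carbon and nitrogen alone. Two products stand at the end of the first reaction, three at the end of the second. Regarding hydrogen and the number of molecules, in the second reaction a hydrogen is among the atoms whose bonds form or break, in the first reaction none is; both start from one molecule and end as more than one.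

The level is ωB97M-V/def2-TZVP on geometries from B3LYP-D3(BJ)/def2-SVP in the gas phase throughout; each barrier is counted from the minimum at the reactant end of the path. A frequency calculation at B3LYP-D3(BJ)/def2-SVP gives the zero-point and thermal terms; the temperature is 298.15 K. The first reaction's barrier in kcal/mol: electronic energy 87.0; with zero-point energy 84.9; enthalpy 84.3; free energy (harmonic, 1 atm) 86.6; free energy (low modes after Grimme, 1 M) 85.9. From electronic energy to free energy, the second reaction's barrier in kcal/mol reads 89.6 (electronic energy), 83.9 (zero-point energy added), 83.9 (enthalpy), 84.2 (free energy, harmonic, 1 atm), 84.0 (free energy, low modes after Grimme, 1 M). From 1 atm to 1 M neither free-energy barrier moves: in each reaction one species becomes one saddle point. What is left of the last step once the standard state is set aside, -0.7 in the first reaction and -0.2 kcal/mol in the second, is the low modes' treatment after Grimme.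

Setting the amide exchange beside the threefold fragmentation, in electronic energy the second reaction's barrier is the higher by 2.6 kcal/mol; in free energy (low modes after Grimme, 1 M) the first reaction's is, by 1.9 kcal/mol: the order has turned round. With a methyl hydrogen on the move in one reaction and all hydrogens at rest in the other, adding zero-point energy moves the second reaction's barrier by -5.7 and the first reaction's by -2.1 kcal/mol: the second reaction's step is the lower by 3.6 kcal/mol. On the drawings the bonds to hydrogen can be counted, and the first reaction has eight modes above 2,500 cm-1 in the reactant and eight at the saddle point; the second has seven and six; in both the first count equals the number of bonds to hydrogen atoms. C7-H7 breaks and C1-H7 forms along the path of the methoxy compound, and the modes above 2,500 cm-1 move the first reaction's barrier by -0.4 and the second's by -5.4 kcal/mol: the second reaction's part is the lower by 5.0 kcal/mol; all other modes together move the first's by -1.7 and the second's by -0.3 kcal/mol. Between the hydrogen transfer and the amide exchange, the zero-point step is the lower where a hydrogen is among the atoms whose bonds form or break, as in 78 of 100 pairs of this kind. The modes above 2,500 cm-1 are the stretches of the bonds to hydrogen; in the second reaction the hydrogen whose bond breaks has no such stretch at the saddle point, and that stretch's zero-point energy comes off the barrier. For the amide exchange, among the 2,894 reactions from one molecule with no hydrogen among the atoms whose bonds form or break, whose changing bonds close a ring of four, the zero-point step has a median of -1.9 and its first and last tenth at -3.3 and -0.8 kcal/mol: the first reaction's, -2.1 kcal/mol, lies between these two tenths. Turning to the methoxy compound, the second reaction's zero-point step, -5.7 kcal/mol, lies below the first tenth of the 830 reactions from one molecule, where a hydrogen goes from carbon to carbon: median -3.7, first and last tenth -5.2 and -2.7 kcal/mol.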